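`O[CH:9]=[O:4].[H]/[N:6]=[N:2]/N>>N[N:2]1[O:4][CH:9](O)[NH:6]1` Which atom of the formyl group of the acid, the carbon or the doubly bonded oxygen, is most negative at the transition state of the three places? As drawn, formic acid meets a chain of three nitrogens whose terminal imino nitrogen is doubly bonded to the central one, and the central one bears an amino group. Two bonds form, N6-C9 and N2-O4, closing a ring of four atoms in the product. In the calculation the reactant end of the path is one complex in which the two partners lie side by side.

The IAO charges on the labelled atoms, at B3LYP-D3(BJ)/def2-SVP, in e, each at the reactant end of the path, at the transition state and at the product end: C9 0.40, 0.39, 0.37; O4 -0.45, -0.65, -0.40; N2 -0.02, 0.08, 0.06; N6 -0.42, -0.34, -0.36. O4 is the carbonyl oxygen of the acid, bonded to C9 alone in the drawing of the reactant, and of the three places it is at the transition state that O4 is most negative: by 0.20 e against the reactant end of the path, by 0.25 e against the product end. Taken together, the labelled atoms bear more charge, whatever its sign, at the transition state than at either end of the path.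

The Wiberg bond orders (IAO basis, at B3LYP-D3(BJ)/def2-SVP) of the bonds that change, again at the reactant end of the path, the transition state and the product end: N6-C9 0.02, 0.83, 0.96; N2-O4 0.00, 0.33, 0.82; C9-O4 1.78, 1.15, 0.96; N2-N6 1.73, 1.11, 0.97. N6 is the imino nitrogen that bears a hydrogen and C9 is the formyl carbon, while N2 is the central nitrogen next to the amino group; among the bonds that form or break the one furthest along at the transition state is N6-C9, which forms, at 87% of its change in bond order; the one least far along is N2-O4, which forms, at 40%. A synchronicity of 1 would mean that the bonds that form or break (N6-C9 and N2-O4) have all gone through the same share of their change in bond order at the transition state; it is 0.63, and the bonds that only change their order are not counted in it. In the product ring O4 stands between C9 and N2. Reactant end of the path, transition state, product end: in that order, the sum of the Wiberg orders of the changing bonds that end at one atom: O4 (N2-O4 and C9-O4): 1.78, 1.48, 1.78, the transition state's the lowest of the three. Of every 100 labelled atoms, in the steps computed for this set as this one was, that have two or more changing bonds and are more negative at the transition state than at either end of the path, the sum of these bonds' orders is lowest at the transition state, by 0.10 or more against both ends, in 95, neither lowest nor highest by that much in 5, and highest in 0; O4 is one of the 95 with the lowest sum at the transition state. For the closure of the ring of four reacting atoms the calculation gives a barrier in electronic energy above the separated molecules at ωB97M-V/def2-TZVP//B3LYP-D3(BJ)/def2-SVP in the gas phase that comes to 60.6 kcal/mol.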